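Which groups sit on the reacting atoms in `CO[C:6]([CH:3]=[CH2:5])=[CH2:4].CO/[CH:9]=[CH:2]/C=O>>CO[C:6]1=[CH:3][CH2:5][C@H:2](C=O)[C@@H:9](OC)[CH2:4]1`? A methoxy group sits on C6, which stands between the methylene end C4 and C3. C3 leads on to the second methylene end, C5. In the other molecule, C9 carries a methoxy group and C2 carries a formyl group.

What must change? The bonds C5-C2 and C4-C9 form, and a six-membered ring closes. C3-C6 rises to a double bond, while C5-C3, C6-C4 and C2-C9 each drop to a single bond. The step drawn here, read from left to right, is a Diels-Alder reaction.

What would one guess from these structures alone? The forecaster reasoned that the methoxy group on C9 would push back against the formyl group on C2. The forecaster thought that this would raise the barrier. The forecaster mistakenly judged the pairing of C4 with C9 and of C5 with C2 to be imperfect, and so expected it to raise the barrier too, but this is the polarity-matched pairing, which joins the diene's nucleophilic end C4 to the electrophilic C9. The reaction should be strongly downhill because two pi bonds would give way to two new single bonds.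

How high is the barrier? What follows is electronic energy at ωB97M-V/def2-TZVP on geometries from B3LYP-D3(BJ)/def2-SVP in the gas phase, with each barrier counted from the separated molecules, wherever nothing else is named. The calculation gives a 21.2 kcal/mol barrier at ωB97M-V/def2-TZVP//B3LYP-D3(BJ)/def2-SVP in the gas phase, in electronic energy, above the separated molecules. Concerning this climb, the blind forecast of 18.0 kcal/mol for the barrier in electronic energy above the separated molecules at ωB97M-V/def2-TZVP//B3LYP-D3(BJ)/def2-SVP in the gas phase proved 3.2 kcal/mol too low.

What happens to that figure with another kind of energy? Next in line stands a 22.8 kcal/mol barrier at ωB97M-V/def2-TZVP//B3LYP-D3(BJ)/def2-SVP in the gas phase, in electronic energy with zero-point energy, above the separated molecules. The enthalpy of activation is the enthalpy difference between the transition state and the starting point, with vibrational, rotational and translational energy included alongside the electronic energy. For this quantity the step has a 22.0 kcal/mol barrier at ωB97M-V/def2-TZVP//B3LYP-D3(BJ)/def2-SVP in the gas phase, in enthalpy, above the separated molecules.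

Free energy comes with a 36.5 kcal/mol barrier at ωB97M-V/def2-TZVP//B3LYP-D3(BJ)/def2-SVP in the gas phase, in free energy (harmonic, 1 atm), above the separated molecules. The treatment of the low modes yields a 36.9 kcal/mol barrier at ωB97M-V/def2-TZVP//B3LYP-D3(BJ)/def2-SVP in the gas phase, in free energy (low modes after Grimme, 1 atm), above the separated molecules. The other standard state brings a 34.6 kcal/mol barrier at ωB97M-V/def2-TZVP//B3LYP-D3(BJ)/def2-SVP in the gas phase, in free energy (harmonic, 1 M), above the separated molecules. Both choices at once leave a 35.0 kcal/mol barrier at ωB97M-V/def2-TZVP//B3LYP-D3(BJ)/def2-SVP in the gas phase, in free energy (low modes after Grimme, 1 M), above the separated molecules.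

From where is the climb counted? The two molecules can also start as a complex, and that zero carries a 19.1 kcal/mol barrier at ωB97M-V/def2-TZVP//B3LYP-D3(BJ)/def2-SVP in the gas phase, in electronic energy, above the complex of the two partners. From the same complex, the free energy shows a 24.3 kcal/mol barrier at ωB97M-V/def2-TZVP//B3LYP-D3(BJ)/def2-SVP in the gas phase, in free energy (harmonic, 1 atm), above the complex of the two partners.

Where does the step lead? The step has a -37.0 kcal/mol reaction energy at ωB97M-V/def2-TZVP//B3LYP-D3(BJ)/def2-SVP in the gas phase, in electronic energy, between the minima at the two ends of the path. The path shows a -32.6 kcal/mol reaction energy at B3LYP-D3(BJ)/def2-SVP in the gas phase, in electronic energy, between the minima at the two ends of the path. The calculation adds a -38.0 kcal/mol reaction energy at ωB97M-V/def2-TZVP//B3LYP-D3(BJ)/def2-SVP in the gas phase, in electronic energy, between the separate, relaxed molecules of the two sides. The blind forecast of -36.0 kcal/mol for the reaction energy in electronic energy between the separate, relaxed molecules of the two sides at ωB97M-V/def2-TZVP//B3LYP-D3(BJ)/def2-SVP in the gas phase proved 2.0 kcal/mol too high, which counts as a hit.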